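`CC[C:5]#[N+:1][N-:8]C.C[C@H](C(F)(F)F)[CH:9]=[O:3]`

I start with the ring of five atoms: C5, N1, N8, C9 and O3, closed by a link from O3 back to C5. Here is the step as drawn: `CC[C:5]#[N+:1][N-:8]C.C[C@H](C(F)(F)F)[CH:9]=[O:3]>>CC[C:5]1=[N:1][N:8](C)[C@@H:9]([C@H](C)C(F)(F)F)[O:3]1`. As drawn, from left to right, this step is a 1,3-dipolar cycloaddition of a nitrile imine to a carbonyl group. Partner A is `CC[C:5]#[N+:1][N-:8]C`, which bears N1, C5 and N8, and partner B is `C[C@@H]([CH:9]=[O:3])C(F)(F)F`, which bears O3 and C9.

I read the drawing now. Two bonds have to form: C5-O3 and N8-C9. C5 carries an ethyl group. N8 carries a methyl group. C9 carries a hydrogen and a carbon that bears a methyl group and a trifluoromethyl group. In the product, O3-C9 drops to a single bond, and C5-N1 is drawn as a double bond.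

That leaves me with open questions. How long are the new bonds at the saddle point? Which of them has come further? Which partner gives electrons? What does the distortion of each partner cost? How high is the barrier, and where does the step end?

I take the geometry next. The optimised structure has 2.24 Å for C5-O3 and 2.07 Å for N8-C9 at the transition state. The product has a C5-O3 distance of 1.38 Å at the product end of the path and an N8-C9 distance of 1.47 Å.

Distances alone leave the progress of each bond open, so I turn to bond orders. The bond orders are of Wiberg's kind, in the IAO basis and the charges are IAO charges, at B3LYP-D3(BJ)/def2-SVP. C5-O3 stands at 17% of its change in bond order at the transition state, and N8-C9 stands at 35% of its change in bond order. N8-C9 is further along than C5-O3 at the transition state. The bonds of the old framework stand with C5-N1 with a bond order of 2.24 at the transition state, O3-C9 with a bond order of 1.60 and N1-N8 with a bond order of 1.30. On average the two forming bonds stand at 26% of their change in bond order, and the transition state is early. Along the path the bonds change in one stage.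

Now the flow of electrons. Partner A has given up 0.25 e of charge at the transition state, and partner B has taken up 0.25 e of charge at the transition state. I check one atom at each new bond. I set O3 with a charge of -0.40 e at the reactant end of the path beside O3 with a charge of -0.49 e at the transition state. For the other bond I set N8 with a charge of -0.34 e at the reactant end of the path beside N8 with a charge of -0.25 e at the transition state. Which orbital pairing lies closer? The gap from the HOMO of partner B to the LUMO of partner A at B3LYP-D3(BJ)/def2-SVP, 7.3 eV, is larger than the gap from the HOMO of partner A to the LUMO of partner B at B3LYP-D3(BJ)/def2-SVP, 4.4 eV.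

Energies come last. Unless something else is named, an energy here is an electronic energy at ωB97M-V/def2-TZVP on geometries from B3LYP-D3(BJ)/def2-SVP in the gas phase and a barrier is counted from the complex of the two partners. What does it cost to bend each partner into shape? The electronic distortion energy of partner B at B3LYP-D3(BJ)/def2-SVP in the gas phase, 8.0 kcal/mol, is smaller than that of partner A, 15.5 kcal/mol. Opposite that cost stands an electronic interaction energy of -29.7 kcal/mol between the two distorted partners at the transition state at B3LYP-D3(BJ)/def2-SVP in the gas phase.

How high is the barrier itself? The calculation gives a 4.6 kcal/mol barrier at ωB97M-V/def2-TZVP//B3LYP-D3(BJ)/def2-SVP in the gas phase, in electronic energy, above the complex of the two partners. Where does the step end? It ends with a -54.5 kcal/mol reaction energy at ωB97M-V/def2-TZVP//B3LYP-D3(BJ)/def2-SVP in the gas phase, in electronic energy, between the minima at the two ends of the path.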